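Question: what does the transition state of the step `[cH:1]1[cH:6][n:4][n:7][cH:8][n:10]1.COB(OC)/[CH:9]=[CH:11]/C>>COB(OC)[C@H:9]1[C@H:6]2[CH:1]=[N:10][C@H:8]([N:7]=[N:4]2)[C@@H:11]1C` look like, and how much energy does it cost?

Answer: the forecaster could see the structures, the bonds that change, the level, the medium and what was asked, and it could see no number of the calculation. The step drawn here, read from left to right, is a Diels-Alder reaction of an azine with an alkene. Partner A is `[cH:1]1[cH:6][n:4][n:7][cH:8][n:10]1`, which bears C1, N4, C6, N7, C8 and N10, and partner B is `C/[CH:11]=[CH:9]/B(OC)OC`, which bears C9 and C11.

The drawing settles the connections. C8 stands between N7 and N10, and C6 is bonded to N4 and C1. C9 carries the dimethoxyboryl group and C11 carries the methyl group. Two bonds form, C6-C9 and C8-C11, and a two-carbon bridge then spans C6 and C8. In the product N4 and N7 are joined by a double bond, C1 and N10 are joined by another, and the C9-C11 double bond has become a single bond.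

The forecaster reasoned that the ring of partner A was strongly electron-poor. It reasoned that boron would pull on the alkene and that the methyl group would push electron density toward C9. The forecaster judged the pairing mismatched and expected a barrier between that of a truly electron-rich partner and that of an unactivated alkene. The two new bonds should form in one step but unevenly. The forecaster expected the richer alkene carbon C9 to make the shorter contact with C6. C8-C11 should be the longer contact because C11 would be the less nucleophilic end. The forecaster thought the more electrophilic ring carbon C8 would partly offset this effect. Bonding at both ends and a partly disrupted ring should put the transition state near the middle of the path.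

Now the calculation. The path runs in one stage, and its saddle point has a single imaginary frequency of 461i cm-1.

The optimised structure has C6-C9 measuring 2.16 Å at the transition state. The forecast of 2.18 Å for C6-C9 was 0.02 Å too long, which counts as a hit.

The second new contact shows C8-C11 measuring 2.08 Å. The forecast of 2.33 Å for C8-C11 was 0.25 Å too long.

In the motion across the saddle point, of the stretching of the two forming bonds in the imaginary mode, C8-C11 makes up 61%.

How far have the bonds come? The charges are IAO charges and the bond orders are of Wiberg's kind, in the IAO basis, at B3LYP-D3(BJ)/def2-SVP. The new contacts reach C6-C9 with a bond order of 0.39 at the transition state and C8-C11 with a bond order of 0.42. Within the ring, the structure has N4-N7 with a bond order of 1.64 and C1-N10 with a bond order of 1.64, and the alkene of partner B stands at C9-C11 with a bond order of 1.40. The two forming bonds have made 44% of their change in bond order on average, and the calculation assigns a synchronicity of 0.96 at the transition state. The blind forecast that the transition state would be central holds: this is a central transition state.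

Charge also moves between the molecules: partner B has given up 0.10 e of charge at the transition state, and partner A has taken up 0.10 e of charge at the transition state. For the frontier orbitals, the gap from the HOMO of partner A to the LUMO of partner B at B3LYP-D3(BJ)/def2-SVP, 6.2 eV, is larger than the gap from the HOMO of partner B to the LUMO of partner A at B3LYP-D3(BJ)/def2-SVP, 4.6 eV.

That leaves the energetics, and energies are given in electronic energy at ωB97M-V/def2-TZVP//B3LYP-D3(BJ)/def2-SVP in the gas phase, unless something else is named, and a barrier is counted from the separated molecules. Reshaping the partners and the attraction between them meet at the saddle point: the 25.3 kcal/mol of electronic energy to distort partner A, the 12.5 kcal/mol of electronic energy to distort partner B and the electronic interaction energy of -23.8 kcal/mol between them add up to the barrier of 14.0 kcal/mol in electronic energy above the separated molecules at B3LYP-D3(BJ)/def2-SVP in the gas phase. Between the two ends of the step lies a reaction energy of -16.3 kcal/mol in electronic energy between the separate, relaxed molecules of the two sides at ωB97M-V/def2-TZVP//B3LYP-D3(BJ)/def2-SVP in the gas phase. The climb itself comes out as a barrier of 18.0 kcal/mol in electronic energy above the separated molecules at ωB97M-V/def2-TZVP//B3LYP-D3(BJ)/def2-SVP in the gas phase. The blind forecast of 26.0 kcal/mol for the barrier in electronic energy above the separated molecules at ωB97M-V/def2-TZVP//B3LYP-D3(BJ)/def2-SVP in the gas phase was 8.0 kcal/mol too high.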